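The forecaster's first thought was that this should be a four-centre fragmentation. I follow that line before I touch any number. I start from the drawing, `C[C:6](=O)[NH:1][CH2:5]N>>[H]/[N:1]=[CH:5]\N.C[CH:6]=O`. The reactant is `C[C:6](=O)[NH:1][CH2:5]N`. H5 sits on C5. C5 is bonded to N1 and carries an amino group. N1 is bonded to the carbonyl carbon C6. To reach the products, C5-H5 breaks. C6-H5 forms. N1-C6 breaks. C5-N1 rises to a double bond. The products are `[H]/[N:1]=[CH:5]\N` and `C[CH:6]=O`. The reacting atoms C5, H5, C6 and N1 close a ring of four atoms at the saddle point.

Now the reasoning from the structures alone. The forecaster reasoned that a hydrogen handed between two carbons across a nitrogen in so tight a ring would be orbitally awkward and costly. It thought the amino group on C5 would feed its lone pair into the carbon that gives up the hydrogen, and that this should ease the cost. The forecaster judged that the carbonyl would make C6 a fair acceptor for a hydride. It reasoned that the growing double bond from N1 to C5 should make up for what the amide gives up. Even so, the forecaster expected that breaking the amide bond and the bond to hydrogen in the same step would be expensive. It thought the reaction would run mildly uphill, and that this should put the saddle point in the middle of the path. The forecaster pictured the hydrogen roughly midway between the two carbons, with C5-H5 expected to be stretched. It expected N1-C6 to be considerably elongated but not yet severed.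

I commit to geometry before energy. I take the hydrogen's old bond. The optimised structures have C5-H5 measuring 1.11 Å at the reactant end of the path and C5-H5 measuring 1.64 Å at the transition state. The forecast of 1.35 Å for C5-H5 was 0.29 Å too short. Where is the hydrogen relative to its new carbon? At the saddle point, C6-H5 at the transition state, 1.31 Å, is shorter than C5-H5, 1.64 Å. So the hydrogen lies further towards C6 than the roughly midway position that the forecaster pictured. Next, the amide bond. Here I find N1-C6 measuring 1.38 Å at the reactant end of the path and N1-C6 measuring 1.53 Å at the transition state. On this length, the forecast of 1.85 Å for N1-C6 was 0.32 Å too long.

Lengths done. Now how far each bond has come. A convention: the bond orders are of Wiberg's kind, in the IAO basis and the charges are IAO charges, at B3LYP-D3(BJ)/def2-SVP. For the hydrogen's two bonds, C5-H5 stands at 71% of its change in bond order at the transition state, and C6-H5 stands at 61% of its change in bond order. For the amide bond, N1-C6 stands at 31% of its change in bond order. As for the sequence, along the path N1-C6 lags behind C5-H5. The overall measure is next: on average the three forming and breaking bonds stand at 54% of their change in bond order at the transition state. Turning to the place of the saddle point: the blind forecast that the transition state would be central holds: this is a central transition state.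

Only the height is left. Before any energy, the convention: the level is M06-2X/def2-TZVP//B3LYP-D3(BJ)/def2-SVP in the gas phase and the energies are given in electronic energy, unless something else is named; a barrier is counted from the minimum at the reactant end of the path. The two ends of the path are separated by a reaction energy of 20.6 kcal/mol in electronic energy between the minima at the two ends of the path at M06-2X/def2-TZVP//B3LYP-D3(BJ)/def2-SVP in the gas phase. For the climb the calculation gives a barrier in electronic energy above the minimum at the reactant end of the path at M06-2X/def2-TZVP//B3LYP-D3(BJ)/def2-SVP in the gas phase that comes to 69.7 kcal/mol. The blind forecast of 58.0 kcal/mol for the barrier in electronic energy above the minimum at the reactant end of the path at M06-2X/def2-TZVP//B3LYP-D3(BJ)/def2-SVP in the gas phase was 11.7 kcal/mol too low.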